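`C[Si:1](C)(C1CCC1)[CH2:7][C:4]#[N:6]`

Take the bonds that have to change, everyone. Si1-N6 has to form and Si1-C7 has to break. Here is the step as drawn, with labels on the reacting atoms: `C[Si:1](C)(C1CCC1)[CH2:7][C:4]#[N:6]>>C[Si:1](C)(C1CCC1)[N:6]=[C:4]=[CH2:7]`. The step drawn here, read from left to right, is a 1,3 shift of silicon from carbon to nitrogen in alpha-silyl nitriles.

Read the left-hand side slowly with me. Si1 carries two methyl groups, a cyclobutyl group and the methylene carbon C7. The cyclobutyl group is a ring of four carbons. C7 is bonded to C4. C4 and N6 make up the cyano group, joined by a triple bond. Now the right-hand side. You find Si1 bonded to N6, and you find the chain N6, C4, C7 held by two double bonds, with C7 as a methylene end. The two methyl groups and the cyclobutyl group stay on Si1 in the drawing. C4 keeps its two neighbours, C7 and N6. Count what you have: one bond forms, one bond breaks, and the silicon passes from one end of the three-atom chain to the other. In the drawing C7-C4 rises to a double bond, and C4-N6 goes from a triple to a double bond. Keep these atoms in view for the walk along the path.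

Two conventions come next. Here the level is B3LYP-D3(BJ)/def2-SVP in the gas phase, energies are told in electronic energy and a barrier is measured from the minimum at the reactant end of the path, save where something else is named. Alongside that, by bond order is meant the Wiberg bond order in the IAO basis. The path runs in one stage.

Where does the transition state lie? The transition state lies at 45% of the stretch of the path in which the bonds change. The climb up to that saddle point comes out as a 54.3 kcal/mol barrier in electronic energy above the minimum at the reactant end of the path at B3LYP-D3(BJ)/def2-SVP in the gas phase. Beside it stands a 52.2 kcal/mol barrier in electronic energy above the minimum at the reactant end of the path at ωB97M-V/def2-TZVP//B3LYP-D3(BJ)/def2-SVP in the gas phase.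

How far have the two bonds at silicon come by then? Early or late is judged here by the bond orders: on average the two forming and breaking bonds have come 50% of their way at the transition state (early under 40%, late over 60%), which makes it central; the place on the way, in per cent of the stretch, is a second measure. And which of the two is further along there? Si1-C7 is further along than Si1-N6 at the transition state. Do the bonds change together or one after the other? Along the path Si1-N6 lags behind Si1-C7. At what point of the stretch does each bond reach the middle of its change? Si1-C7 reaches half of its change at 32% of the stretch of the path in which the bonds change, and Si1-N6 reaches half of its change at 58% of that stretch.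

Now put your eye on Si1-N6 and Si1-C7: at 50% of the stretch of the path in which the bonds change, the electronic energy at B3LYP-D3(BJ)/def2-SVP in the gas phase is 53.6 kcal/mol above the minimum at the reactant end of the path, with Si1-N6 at 2.19 Å (bond order 0.28), Si1-C7 at 2.60 Å (0.15). Stay with the same pair, Si1-N6 and Si1-C7, for the next look: at 100% of that stretch the energy is 18.0 kcal/mol, with Si1-N6 at 1.82 Å (bond order 0.71), Si1-C7 at 3.39 Å (0.03). From the point at 100% of that stretch the energy has 10.5 kcal/mol yet to fall to the minimum at the product end of the path. The calculation gives a 7.5 kcal/mol reaction energy in electronic energy between the minima at the two ends of the path at B3LYP-D3(BJ)/def2-SVP in the gas phase.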